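The bonds to be made and broken are read from the reaction as drawn: `CC[C:1](C)=[N+:9]=[N-:8].C[Se][CH:7]=[CH2:6]>>CC[C@@:1]1(C)[N:9]=[N:8][C@H:7]([Se]C)[CH2:6]1`. The step drawn here, read from left to right, is a 1,3-dipolar cycloaddition of a diazo compound to an alkene. Two bonds form, C1-C6 and N8-C7, and each joins an atom of the diazo compound to an atom of the alkene. No atom leaves either molecule. C1-N9 drops to a single bond, and C6-C7 drops to a single bond. The diazo reactant, `CC[C:1](C)=[N+:9]=[N-:8]`, is a neutral molecule whose carbon C1 carries a methyl group and an ethyl group. C1 is doubly bonded to N9, which bears a formal positive charge, and N9 is doubly bonded to the terminal atom N8, which bears a formal negative charge. The alkene, `[CH2:6]=[CH:7][Se]C`, has a terminal methylene carbon C6 doubly bonded to C7, and C7 bears one hydrogen and a methylselenyl group. The product, `CC[C@:1]1(C)[CH2:6][C@@H:7]([Se]C)[N:8]=[N:9]1`, is an uncharged ring of five atoms, C1, N9, N8, C7 and C6, with a double bond between N9 and N8 and no formal charge on either nitrogen. The selenium-bearing carbon C7 is bonded to N8, and the methylene carbon C6 is bonded to C1. C1 and C7 are stereocentres, each drawn with a defined configuration. Only the level of the energy changes: the geometries are those of B3LYP-D3(BJ)/def2-SVP; reaction energies are differences between the separate, relaxed molecules of the two sides; the energies are electronic, in the gas phase. This step's reaction energy is -37.0 kcal/mol at B3LYP-D3(BJ)/def2-SVP and -32.8 kcal/mol at B3LYP-D3(BJ)/def2-TZVP; the shift is +4.2 kcal/mol. Within the class, over 719 counted steps, the shift has a median of +4.7 kcal/mol, eight of ten from +3.8 kcal/mol to +6.3 kcal/mol; among those counted, this step lies inside that span. With a further step of this class in hand, the estimate of the reaction energy at B3LYP-D3(BJ)/def2-TZVP is the value at B3LYP-D3(BJ)/def2-SVP plus 4.7 kcal/mol, allowing 1.6 kcal/mol (how far the span above reaches from its median); the margin tells how well the one level can stand in for the other in this class, not how accurate either is. For this step the rule yields -37.0 kcal/mol plus 4.7 kcal/mol, that is -32.3 kcal/mol; at B3LYP-D3(BJ)/def2-TZVP the calculation gives -32.8 kcal/mol, a gap of 0.5 kcal/mol, inside the margin. B3LYP-D3(BJ)/def2-TZVP puts this step's reaction energy too high: on the same geometries ωB97M-V/def2-TZVP gives -43.4 kcal/mol.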